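The furan `CS[c:7]1o[cH:2][cH:3][cH:6]1` carries a methylthio group on C7, and the aldehyde `FC(F)[CH:9]=[O:1]` carries a difluoromethyl group on its carbonyl carbon C9. The second aldehyde, `C1COC([CH:9]=[O:1])O1`, has a 1,3-dioxolan-2-yl group at that position. The reaction as drawn is `CS[c:7]1o[cH:2][cH:3][cH:6]1.FC(F)[CH:9]=[O:1]>>CS[C@:7]12O[C@H:2]([CH:3]=[CH:6]1)[O:1][C@@H:9]2C(F)F`. Two bonds form, C7-C9 and C2-O1. C6-C3 rises to a double bond, while C7-C6, C3-C2 and C9-O1 each drop to a single bond. The group that varies stands directly on C9, an atom that gains a bond.

The forecaster reasoned that two fluorines next to the carbonyl carbon would pull electron density out of the carbon-oxygen double bond and make C9 more willing to accept the furan. The 1,3-dioxolan-2-yl group was thought to withdraw less strongly with two oxygens on its carbon. The forecaster reasoned that this ring would also have less room near the methylthio group. The forecaster concluded that both effects would point the same way. It expected a clear gap in favor of the difluoromethyl member.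

Unless something else is named, an energy here is an electronic energy at ωB97M-V/def2-TZVP on geometries from B3LYP-D3(BJ)/def2-SVP in the gas phase and a barrier is counted from the separated molecules. The blind forecast that the difluoromethyl member would have the lower barrier holds: the barrier in electronic energy above the separated molecules at ωB97M-V/def2-TZVP//B3LYP-D3(BJ)/def2-SVP in the gas phase for the 1,3-dioxolan-2-yl member, 20.6 kcal/mol, is higher than that for the difluoromethyl member, 18.4 kcal/mol. As to the size of the gap, the blind forecast of 2.5 kcal/mol for the gap by which the difluoromethyl member would lie below the other, both barriers taken in electronic energy above the separated molecules at ωB97M-V/def2-TZVP//B3LYP-D3(BJ)/def2-SVP in the gas phase, came out 0.3 kcal/mol too large, which counts as a hit. In the calculation, the barrier in electronic energy above the separated molecules at ωB97M-V/def2-TZVP//B3LYP-D3(BJ)/def2-SVP in the gas phase of the 1,3-dioxolan-2-yl member lies 2.2 kcal/mol above that of the difluoromethyl member.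

At the transition state of the difluoromethyl member the reacting atoms form a ring of six atoms, endo, and the 1,3-dioxolan-2-yl member shows a ring of six atoms, endo. Bond orders are Wiberg bond orders in the IAO basis and charges are IAO charges, at B3LYP-D3(BJ)/def2-SVP. At C7, the ring carbon bonded to sulfur, the calculation places a charge of 0.04 e on C7 at the transition state of the difluoromethyl member beside a charge of 0.06 e on C7 at the transition state of the 1,3-dioxolan-2-yl member. For the two forming bonds and the remaining reacting atoms, the two members are about the same in the mean share of their change in bond order that the two forming bonds have made, the charge on C2, the charge on C9, the charge on O1 and the synchronicity, all at the transition state. On the position along the path, the transition state is central in both members. At the end of the step, the reaction energy in electronic energy between the separate, relaxed molecules of the two sides at ωB97M-V/def2-TZVP//B3LYP-D3(BJ)/def2-SVP in the gas phase for the difluoromethyl member, -3.8 kcal/mol, and that for the 1,3-dioxolan-2-yl member, -3.4 kcal/mol, are about the same. For a second pair of barriers, the barrier in electronic energy above the separated molecules at B3LYP-D3(BJ)/def2-SVP in the gas phase for the difluoromethyl member, 16.1 kcal/mol, is lower than that for the 1,3-dioxolan-2-yl member, 18.1 kcal/mol.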